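What is "the barrier" of this step, when one saddle point can be quoted as several different numbers?

Begin with the drawing: `CC(C)c1ccc[c:4]([N:5]=[N+:1]=[N-:6])[n:3]1>>CC(C)c1ccc[c:4]2[n:5][n:1][n:6][n:3]12`. On the left, the azide group hangs from C4 through N5, and its far end is N6. C4 is bonded to the ring nitrogen N3. The other neighbour of N3 in the ring is the carbon that bears the isopropyl group. On the right, N3-N6 forms. The product carries a five-membered ring fused to the six-membered ring.

The step drawn here, read from left to right, is an azide-tetrazole ring closure.

The forecaster pictured N6 swinging toward N3 with the lone pair of N3 attacking it. The forecaster expected a barrier typical of azide ring closures without a catalyst. The forecaster reasoned that the open azide would keep the pyridine ring whole; it judged that the closure would end downhill all the same.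

Now we need a convention. Here the level is ωB97M-V/def2-TZVP//B3LYP-D3(BJ)/def2-SVP in the gas phase, energies are told in electronic energy and a barrier is measured from the reactant at its lowest located minimum, save where something else is named. On that footing, the calculation arrives at a 19.3 kcal/mol barrier at ωB97M-V/def2-TZVP//B3LYP-D3(BJ)/def2-SVP in the gas phase, in electronic energy, above the reactant at its lowest located minimum. On the climb itself, the blind forecast of 21.0 kcal/mol for the barrier in electronic energy above the reactant at its lowest located minimum at ωB97M-V/def2-TZVP//B3LYP-D3(BJ)/def2-SVP in the gas phase proved 1.7 kcal/mol too high, which counts as a hit.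

Keep the saddle point and change the kind of energy. The first stop is an 18.9 kcal/mol barrier at ωB97M-V/def2-TZVP//B3LYP-D3(BJ)/def2-SVP in the gas phase, in electronic energy with zero-point energy, above the reactant at its lowest located minimum.

The enthalpy of activation is the enthalpy of the saddle point minus that of the reactant, with vibrational and thermal energy counted in. For this closure, that quantity appears as an 18.3 kcal/mol barrier at ωB97M-V/def2-TZVP//B3LYP-D3(BJ)/def2-SVP in the gas phase, in enthalpy, above the reactant at its lowest located minimum. Free energy comes next, as a 19.9 kcal/mol barrier at ωB97M-V/def2-TZVP//B3LYP-D3(BJ)/def2-SVP in the gas phase, in free energy (harmonic, 1 atm), above the reactant at its lowest located minimum. A different treatment of the low modes brings a 19.6 kcal/mol barrier at ωB97M-V/def2-TZVP//B3LYP-D3(BJ)/def2-SVP in the gas phase, in free energy (low modes after Grimme, 1 atm), above the reactant at its lowest located minimum. A change of standard state then gives a 19.6 kcal/mol barrier at ωB97M-V/def2-TZVP//B3LYP-D3(BJ)/def2-SVP in the gas phase, in free energy (low modes after Grimme, 1 M), above the reactant at its lowest located minimum.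

Now keep the geometries and change the method. The barrier in electronic energy above the reactant at its lowest located minimum in the gas phase, always with the saddle point and the minima on both sides as optimised at B3LYP-D3(BJ)/def2-SVP, comes to 19.5 kcal/mol at B3LYP-D3(BJ)/def2-SVP, 17.9 kcal/mol at B3LYP/6-31G(d), 21.3 kcal/mol at M06-2X/6-311+G(d,p), 20.9 kcal/mol at ωB97X-D/def2-SVP and 19.3 kcal/mol at ωB97M-V/def2-TZVP. Set against the geometry's own method, the shifts run one by one. First, going from B3LYP-D3(BJ)/def2-SVP to B3LYP/6-31G(d)//B3LYP-D3(BJ)/def2-SVP, in electronic energy in the gas phase, lowers the barrier, counted from the reactant at its lowest located minimum, by 1.6 kcal/mol. Then, going from B3LYP-D3(BJ)/def2-SVP to M06-2X/6-311+G(d,p)//B3LYP-D3(BJ)/def2-SVP, in electronic energy in the gas phase, raises the barrier, counted from the reactant at its lowest located minimum, by 1.8 kcal/mol. Finally, going from B3LYP-D3(BJ)/def2-SVP to ωB97X-D/def2-SVP//B3LYP-D3(BJ)/def2-SVP, in electronic energy in the gas phase, raises the barrier, counted from the reactant at its lowest located minimum, by 1.4 kcal/mol.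

Solvent comes last, with a pair of continuum models for each of two solvents. For the first solvent, at B3LYP-D3(BJ)/def2-SVP, in electronic energy, a conductor-like polarizable continuum model of acetonitrile in place of the gas phase lowers the barrier, counted from the reactant at its lowest located minimum, by 1.3 kcal/mol. In the same solvent, at B3LYP-D3(BJ)/def2-SVP, in electronic energy, the SMD (solvation model based on density) continuum model of acetonitrile in place of the gas phase lowers the barrier, counted from the reactant at its lowest located minimum, by 2.1 kcal/mol. Turning to the second solvent, at B3LYP-D3(BJ)/def2-SVP, in electronic energy, a conductor-like polarizable continuum model of toluene in place of the gas phase moves the barrier, counted from the reactant at its lowest located minimum, by 0.7 kcal/mol: the two values count as about the same. There too, at B3LYP-D3(BJ)/def2-SVP, in electronic energy, the SMD (solvation model based on density) continuum model of toluene in place of the gas phase lowers the barrier, counted from the reactant at its lowest located minimum, by 1.3 kcal/mol.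

That leaves where the step leads. The path ends at a -4.7 kcal/mol reaction energy at ωB97M-V/def2-TZVP//B3LYP-D3(BJ)/def2-SVP in the gas phase, in electronic energy, between the minima at the two ends of the path. The closure has a -5.4 kcal/mol reaction energy at ωB97M-V/def2-TZVP//B3LYP-D3(BJ)/def2-SVP in the gas phase, in electronic energy, between the reactant and the product, each at its lowest located minimum. The path also shows a 0.3 kcal/mol reaction energy at B3LYP-D3(BJ)/def2-SVP in the gas phase, in electronic energy, between the minima at the two ends of the path. The blind forecast of -6.0 kcal/mol for the reaction energy in electronic energy between the reactant and the product, each at its lowest located minimum at ωB97M-V/def2-TZVP//B3LYP-D3(BJ)/def2-SVP in the gas phase proved 0.6 kcal/mol too low, which counts as a hit.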